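`[CH3:6][OH:4].FC(F)[C:7](C(F)(F)F)=[O:8]>>[CH2:6]=[O:4].FC(F)[C@@H:7](C(F)(F)F)[OH:8]`

`[CH3:6][OH:4].FC(F)(F)[C:7](C1OCCO1)=[O:8]>>[CH2:6]=[O:4].FC(F)(F)[C@H:7](C1OCCO1)[OH:8]`

The two reactions drawn here belong to one class: read from left to right, each is an uncatalysed transfer of two hydrogens from an alcohol to a carbonyl group.

The single change between the structures is the group on C7: the difluoromethyl member carries a difluoromethyl group there, and the 1,3-dioxolan-2-yl member carries a 1,3-dioxolan-2-yl group, a five-membered ring of three carbons and two oxygens, bound through the carbon that lies between its two oxygens. Everything else is drawn alike in both reactions. The alcohol is methanol, with H6 on C6 and H4 on O4. The carbonyl partner in each is a ketone: C7 is double-bonded to O8 and carries a trifluoromethyl group beside the varied group. Two bonds form, H6-C7 and H4-O8, and two break, H6-C6 and O4-H4. C6-O4 rises to a double bond, and C7-O8 drops to a single bond. The varied group sits directly on C7, an atom that gains a bond in the reaction, and its own atoms take part in none of the bonds that change. The products are formaldehyde, from methanol, and a secondary alcohol in which C7 bears the former H6, the hydroxyl group made of O8 and the former H4, the trifluoromethyl group and the varied group.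

The energies at both levels rest on the geometries optimised at B3LYP-D3(BJ)/def2-SVP; at 1.0 kcal/mol or less a gap counts as too close to call; a barrier means, for both members, the height above the separated molecules; every barrier below is an electronic energy in the gas phase.

For the difluoromethyl member the barrier at B3LYP/def2-SVP is 17.8 kcal/mol, for the 1,3-dioxolan-2-yl member it is 18.9 kcal/mol; the gap is 1.1 kcal/mol, and the lower barrier is the difluoromethyl member's.

The difluoromethyl member comes to a barrier of 13.4 kcal/mol at B3LYP-D3(BJ)/def2-SVP, the 1,3-dioxolan-2-yl member to one of 13.8 kcal/mol: the two lie 0.4 kcal/mol apart, too close to call.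

With the change of level the difluoromethyl member's barrier moves by -4.4 kcal/mol and the 1,3-dioxolan-2-yl member's by -5.1 kcal/mol; taken as the 1,3-dioxolan-2-yl member's barrier less the difluoromethyl member's, the gap is +1.1 kcal/mol at B3LYP/def2-SVP and +0.4 kcal/mol at B3LYP-D3(BJ)/def2-SVP, a move of 0.7 kcal/mol.

With 250 pairs of 226 reactions of this class counted, barriers move by 5.2 kcal/mol in the median, gaps by 0.6 kcal/mol, each taken without its sign; in eight of ten pairs the gap moves by 1.2 kcal/mol at most; of the 144 pairs whose gap is called at B3LYP/def2-SVP, the order is kept at B3LYP-D3(BJ)/def2-SVP by 111, turned round by none and too close to call for 33; this pair is among those counted.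

With a further pair of the class in view, what the gap is at B3LYP/def2-SVP serves as the estimate at B3LYP-D3(BJ)/def2-SVP, and 1.2 kcal/mol is what eight of ten keep within; a single barrier is another matter: its median move, 5.2 kcal/mol, is at least twice the gap's, 0.6 kcal/mol; these numbers leave aside how near either level comes to the truth.

For this pair the gap's move is 0.7 kcal/mol: within the 1.2 kcal/mol of eight in ten; the difluoromethyl member has the lower barrier at B3LYP/def2-SVP; at B3LYP-D3(BJ)/def2-SVP the two are too close to call.

How often such an estimate holds was counted on some computed cases of the class; for further cases it may hold less often.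

Outside that comparison, on the same geometries, the more reliable ωB97M-V/def2-TZVP gives barriers of 23.5 kcal/mol for the difluoromethyl member and 23.6 kcal/mol for the 1,3-dioxolan-2-yl member.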